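The forecaster thought first of the price of distortion in this reaction: `c1ccc([C@H](N(C(=O)[C:5]#[CH:9])c2cc3OCCOc3cc2)C(=O)NC2CCCC2)cc1.C1CCC([N:4]=[N+:8]=[N-:6])CC1>>C1CCC(C1)NC([C@@H](N(C([c:5]1[cH:9][n:4]([n:8][n:6]1)C1CCCCC1)=O)c1ccc2OCCOc2c1)c1ccccc1)=O`. The reaction is a cycloaddition of an azide to a terminal alkyne that gives the 1,4-triazole. The forecaster saw the drawings, the changing bonds, the method and the questions, and no number.

What can be read from the drawing? C5 and C9 are the two alkyne carbons: C5 carries the amide carbonyl and C9 carries hydrogen. The azide chain runs N4, N8, N6, with the cyclohexyl group on N4. In the product, C9-N4 and C5-N6 are new bonds. What has to be known beyond that? The height of the barrier, and the length of each new bond at the saddle point.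

The forecaster reasoned that the azide must bend from linearity and that the alkyne must bend at both carbons. The carbonyl group should make the alkyne a better partner for the azide than a simple alkyne would be. The forecaster judged a tertiary amide a weaker acceptor than an ester or ketone, because nitrogen donation competes. It concluded that the gain over an unactivated alkyne would be limited. The forecaster also pictured the flexible substrate holding the azide through weak contacts. It expected part of that hold to be lost at the rigid transition state, and that loss should add to the barrier.

For the lengths, the forecaster pictured C9 as the electrophilic site of the alkyne. It thought that N4 carries much of the azide's nucleophilic character. It expected C9-N4 to be the shorter forming bond. It judged C5 substituted and less electrophilic, and it expected C5-N6 to be the longer one.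

Before any energy can be trusted, its terms must be clear: gas-phase electronic energy is meant, measured from the complex of both partners. Structures and energies rest on the neural network potential OrbMol v2. The potential approximates ωB97M-V with def2-TZVPD. Geometries and energies both carry a correction from a small network taught on like steps at the potential's target DFT level.

How high is the climb, then? The calculation finds a barrier that comes to 20.4 kcal/mol. The blind forecast of 19.0 kcal/mol for the barrier proved 1.4 kcal/mol too low. Only one starting arrangement and conformer of the partners was followed.

And what lies on the product side? The computed figure is a reaction energy that comes to -71.3 kcal/mol, between the path's two minima.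

How far have the bonds changed at the transition state? A scale is needed for that: GFN2-xTB yielded charges and Wiberg bond orders. What of the bonds inside the alkyne and the azide? The optimised structure carries a C9-C5 bond order of 2.56 in the transition structure, an N4-N8 bond order of 1.47 and an N8-N6 bond order of 2.12. The two forming bonds show a C9-N4 bond order of 0.27 and a C5-N6 bond order of 0.22.

Bond orders are one measure; what do the distances say? A yardstick comes first: what length marks a finished bond here? The computed values are C9-N4 at 1.35 Å in the path's last minimum and C5-N6 at 1.36 Å at the path's end.

Now the saddle point itself, and the bond to the terminal carbon. The geometry has a C9-N4 separation of 2.08 Å in the transition structure. The guess of 2.12 Å for C9-N4 ended up 0.04 Å too long.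

That leaves the bond to the carbon bearing the carbonyl. Here the geometry has C5-N6 of length 2.22 Å at the saddle point. The guess of 2.22 Å for C5-N6 proved right to the printed digit.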